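Look at the two molecules before anything else. The ring partner is `O=c1o[cH:6][cH:1][cH:8][c:2]1C(F)(F)F`, a six-membered lactone ring. C2 sits next to the ring carbonyl and bears the trifluoromethyl group. C6 bears a hydrogen and is bonded to the ring oxygen. Between them lie C8 and C1, each with a hydrogen. The other partner is `C[C:3]#[C:7]C=O`: here C3 bears a methyl group and C7 bears the aldehyde group.

Which bonds must change to reach `C[C:3]1=[C:7](C=O)[C@@:2]2(C(F)(F)F)C(=O)O[C@@H:6]1[CH:1]=[CH:8]2`? C2-C7 forms and C6-C3 forms. That closes a new ring across the lactone bridge. C8-C1 rises to a double bond, C2-C8 and C6-C1 drop to single bonds, C3-C7 drops from a triple to a double bond, and nothing breaks.

What would you say with only the drawings in hand? A forecaster who saw no number reasoned that one transition state should suffice, without an intermediate, since the change lies in the pair of forming bonds. The forecaster thought both partners poor in electrons, one drained by the trifluoromethyl group and the other by the aldehyde group. It reasoned that the ring would also pay for giving up its delocalisation, and that an alkyne should be a stiff partner. The barrier was therefore expected to be high for a cycloaddition. On the sequence, the forecaster argued that C2 would become a quaternary centre while its partner C7 carries the aldehyde group, so that this bond should come second. It reasoned that C6 with its hydrogen and C3 with its methyl group could meet with less trouble, so that C6-C3 should change before C2-C7. The saddle point was expected midway along the path.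

Now walk the path. Two conventions come with us: what follows is electronic energy at B3LYP-D3(BJ)/def2-SVP in the gas phase wherever nothing else is named, with each barrier counted from the complex of the two partners, and bond orders are Wiberg bond orders in the IAO basis.

Stand near the reactant end and look at the two gaps between the partners: 1% into the stretch of the path in which the bonds change, the electronic energy at B3LYP-D3(BJ)/def2-SVP in the gas phase stands at 19.6 kcal/mol above the complex of the two partners; C2-C7 is 2.74 Å long (bond order 0.04), C6-C3 is 2.58 Å long (0.06).

Where is the top of the hill? Keep your eye on the same two contacts there: 35% into that stretch the energy stands at 31.2 kcal/mol; C2-C7 is 2.47 Å long (bond order 0.24), C6-C3 is 2.03 Å long (0.43). That is the saddle point, and the transition state comes at 35% of the stretch of the path in which the bonds change. Concerning its place on the path, the blind forecast that the transition state would be central does not hold: judged by how far the bond changes have come, the transition state is early.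

How high is it? The climb comes out as a barrier in electronic energy above the complex of the two partners at B3LYP-D3(BJ)/def2-SVP in the gas phase that comes to 31.2 kcal/mol. Beside it stands a barrier in electronic energy above the complex of the two partners at ωB97M-V/def2-TZVP//B3LYP-D3(BJ)/def2-SVP in the gas phase that comes to 33.2 kcal/mol. On the height, then: the blind forecast of 27.0 kcal/mol for the barrier in electronic energy above the complex of the two partners at B3LYP-D3(BJ)/def2-SVP in the gas phase was 4.2 kcal/mol too low.

Which contact has come further at the top? You can see that at the transition state, C2-C7 is less advanced than C6-C3. Following each bond through the whole stretch, C6-C3 reaches half of its change at 38% of the stretch of the path in which the bonds change, while C2-C7 reaches half of its change at 56% of that stretch. As for the sequence, the blind forecast that C6-C3 would change before C2-C7 along the path has the numbers leaning in its favour: they put C6-C3 ahead, though not by enough on every measure for a firm call.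

The forecast that the path would run in one stage holds: the path runs in one stage.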